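On seeing `C[CH:7]=[C:4]=[CH:2][CH:9](C)[C:6](N)=O` beside its two products, the forecaster mistook the step, a conjugate elimination of formamide, for a retro-ene fragmentation. It pictured the hydrogen crossing from one carbon to another inside a ring of reacting atoms, and it reasoned that no charges or radicals would develop along the way. What the drawn structures require can be read off directly. H7 sits on C7, the allene terminus that bears a methyl group. C6 is the carbonyl carbon of the amide group and is joined to C9, which also carries a methyl group. In the step `C[CH:7]=[C:4]=[CH:2][CH:9](C)[C:6](N)=O>>C[C:7]#[C:4]/[CH:2]=[CH:9]/C.N[CH:6]=O` the C7-H7 bond breaks, the C6-H7 bond forms and the C9-C6 bond breaks, which releases `C[C:7]#[C:4]/[CH:2]=[CH:9]/C` and `NC=O`. Within the carbon chain, C7-C4 rises to a triple bond, C2-C4 drops to a single bond and C9-C2 rises to a double bond.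

The forecaster reasoned that such a fragmentation would be costly, since a carbon-hydrogen bond and a carbon-carbon bond would both have to give way at the saddle point. It thought a carbonyl carbon a poorer taker of a moving hydrogen than a heteroatom would be. The amino group on C6 was expected to donate into the carbonyl group and to add to the cost. The forecaster argued that the allene should help, since the cumulated system would already hold the orbitals of the coming alkyne. As for geometry, the hydrogen was expected to lie roughly midway between its two carbons. The forecaster judged that it should stay slightly closer to the carbon it leaves, since the new bond to an amide carbon was mistakenly thought to be the weaker one; in fact the allenic carbon-hydrogen bond has the lower dissociation energy, and by Hammond's postulate a weaker new bond would point the other way. The forecaster concluded that the transition state would be central, since the conjugation of the product would be only partly developed there.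

The geometry comes first. The reacting atoms H7, C7, C4, C2, C9 and C6 form a ring of six atoms at the saddle point, and the path runs in one stage. For the departing bond, the optimised structures have C7-H7 at 1.10 Å at the reactant end of the path and C7-H7 at 1.26 Å at the transition state. The forecast of 1.38 Å for C7-H7 is 0.12 Å longer than the calculated value and counts as a hit. The bond to the amide carbon appears in the same structure with C6-H7 at 1.55 Å, on its way to C6-H7 at 1.12 Å at the product end of the path. On this second distance, the blind forecast of 1.42 Å for C6-H7 at the transition state is 0.13 Å shorter than the calculated value and counts as a hit. The carbon-carbon bond of the fragmentation is found with C9-C6 at 1.54 Å at the reactant end of the path and C9-C6 at 2.27 Å at the transition state.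

How far has each bond come? A convention is needed here: by bond order is meant the Wiberg bond order in the IAO basis, by charge the IAO charge, at B3LYP-D3(BJ)/def2-SVP. For the two bonds to hydrogen, C7-H7 stands at 38% of its change in bond order at the transition state, and C6-H7 stands at 37% of its change in bond order. For the carbon-carbon bond, C9-C6 stands at 66% of its change in bond order. The chain between them carries a C7-C4 bond order of 2.13, a C2-C4 bond order of 1.46 and a C9-C2 bond order of 1.44. In the calculation, on average the three forming and breaking bonds stand at 47% of their change in bond order. Regarding the place of the saddle point on the path, the blind forecast that the transition state would be central holds: the saddle point is central.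

The energies remain, and their convention is stated once: unless something else is named, an energy here is an electronic energy at M06-2X/def2-TZVP on geometries from B3LYP-D3(BJ)/def2-SVP in the gas phase, and a barrier is counted from the minimum at the reactant end of the path. The two ends of the path are separated by a reaction energy in electronic energy between the minima at the two ends of the path at M06-2X/def2-TZVP//B3LYP-D3(BJ)/def2-SVP in the gas phase that comes to 17.8 kcal/mol. At the level of the geometries the calculation yields a 71.2 kcal/mol barrier in electronic energy above the minimum at the reactant end of the path at B3LYP-D3(BJ)/def2-SVP in the gas phase. A second functional returns an 80.2 kcal/mol barrier in electronic energy above the minimum at the reactant end of the path at ωB97M-V/def2-TZVP//B3LYP-D3(BJ)/def2-SVP in the gas phase. The value to which the verdict refers is a 79.2 kcal/mol barrier in electronic energy above the minimum at the reactant end of the path at M06-2X/def2-TZVP//B3LYP-D3(BJ)/def2-SVP in the gas phase. The blind forecast of 52.0 kcal/mol for the barrier in electronic energy above the minimum at the reactant end of the path at M06-2X/def2-TZVP//B3LYP-D3(BJ)/def2-SVP in the gas phase lies 27.2 kcal/mol under the calculated value.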